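In `C1CC1[C:9](/[CH:7]=[CH:4]\[CH:3]=[CH2:2])=[O:1]>>C1CC1[C:9]1=[CH:7][CH:4]=[CH:3][CH2:2][O:1]1` the bond to be made is C2-O1, and the count of bonds to be broken is zero. The step drawn here, read from left to right, is a 6 pi electrocyclic ring closure. The reactant is an open-chain ketone: the carbonyl carbon C9 carries O1 as its double-bonded oxygen, a cyclopropyl group and a dienyl chain. That chain runs through C7, C4, C3 and C2, with double bonds at C4-C7 and C2-C3. C3 and C9 stand cis across C4-C7, and C2 is a methylene end. C7, C4 and C3 each bear one hydrogen. The product has a six-membered ring of O1, C2, C3, C4, C7 and C9. The carbonyl bond C9-O1 drops to a single bond, and C7-C9 rises to a double bond. C4-C7 drops to a single bond, C3-C4 rises to a double bond, and C2-C3 drops to a single bond. Each barrier stands above the reactant at its lowest located minimum; no structure was relaxed in a solvent model: each such model acts on the gas-phase geometries as they are; every barrier here is an electronic energy at B3LYP-D3(BJ)/def2-SVP. This step's barrier is 23.0 kcal/mol in a conductor-like polarizable continuum model of acetonitrile and 22.2 kcal/mol in the SMD (solvation model based on density) continuum model of acetonitrile; the shift with the change of model is -0.8 kcal/mol. Among the steps counted for the class, 134 in all, this change of model moves the barrier by -0.7 kcal/mol in the median; -0.9 kcal/mol to -0.5 kcal/mol covers eight of ten steps; this step, itself counted, lies within that span. With a further step of the class in view, take 0.7 kcal/mol off the value in the conductor-like model of acetonitrile, and the result estimates that step's barrier in the SMD model of acetonitrile; the margin on that is 0.2 kcal/mol, the span's greatest distance from the median; the margin takes up the spread of the shift: how near a continuum model comes to a real solvent is another matter. Taking this step as the case, 23.0 kcal/mol less 0.7 kcal/mol is 22.3 kcal/mol; in the SMD model of acetonitrile the calculation finds 22.2 kcal/mol; the gap, 0.1 kcal/mol, lies inside the margin; the barrier in the conductor-like model of acetonitrile, left as it is, lies 0.8 kcal/mol from the value computed in the SMD model of acetonitrile.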